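Start with the groups around the reacting atoms, and you need the drawing for that: `C/[N+:7]([CH2-:4])=[CH:2]/[C:6](C)=O.C[CH:8]=[CH2:1]>>C[N:7]1[CH2:4][C@@H:8](C)[CH2:1][C@@H:2]1[C:6](C)=O`. The step drawn here, read from left to right, is a 1,3-dipolar cycloaddition of an azomethine ylide to an alkene. What sits on the ylide? N7 carries a methyl group and the formal positive charge, and it stands between two carbons. One is C4, a methylene end with the formal negative charge. The other is C2, joined to N7 by a double bond, which holds one hydrogen and an acetyl group attached through C6. And the alkene? It is propene: C1 is its methylene end, and C8 bears one hydrogen and a methyl group. Which bonds form? Two of them: C2-C1 and C4-C8. C1-C8 drops to a single bond, and so does C2-N7. What does the product look like? It is a neutral molecule with no formal charges, and it holds a five-membered ring of N7, C4, C8, C1 and C2. Both C2 and C8 are drawn as stereocentres there. The transition state is endo, with the methyl group on C8 as reference, and s-cis at the carbonyl group on C2. The structures are the gas-phase ones throughout, and a solvent model is laid on them in single-point calculations; all barriers rest on electronic energies from B3LYP-D3(BJ)/def2-SVP; as its zero a barrier has the separated molecules. The barrier of this step is 3.5 kcal/mol in the gas phase, 4.8 kcal/mol in a conductor-like polarizable continuum model of toluene: a change of +1.3 kcal/mol. Across the 112 steps counted in this class, the shift of the barrier has +1.3 kcal/mol as its median and +1.0 kcal/mol to +1.9 kcal/mol as the span of eight in ten; this step is one of the counted; it lies within that span. When a further step of the class is taken up, the class's rule gives that step's barrier in the conductor-like model of toluene as the one in the gas phase plus 1.3 kcal/mol, the margin being 0.6 kcal/mol, the span's greatest distance from the median; what the margin covers is the shift's spread among the counted steps, not a model's error. Put to this step, the rule gives 3.5 kcal/mol plus 1.3 kcal/mol, or 4.8 kcal/mol: to the tenth the barrier computed in the conductor-like model of toluene; the barrier in the gas phase, left as it is, lies 1.3 kcal/mol from the value computed in the conductor-like model of toluene.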